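This case is best read from the drawn structures outward, with attention to what sits on or beside each reacting atom. One partner, `COC=[C:5]=[O:9]`, has a methoxy group on the carbon next to C5; C5 is the central carbon of its cumulene and carries the terminal oxygen O9. The other partner, `O=[C:6]=[CH:4]C(F)(F)F`, has a hydrogen and a trifluoromethyl group on C4; C4 is doubly bonded to C6, the central carbon of that cumulene, and C6 carries its own oxygen.

As drawn, from left to right, this step is a [2+2] cycloaddition of two ketenes to a 4-alkylidene beta-lactone (the diketene type).

As drawn, two bonds form, C4-C5 and C6-O9. C4-C6 drops to a single bond, and C5-O9 drops to a single bond. The drawn product holds a four-membered ring. Its members are C4, C5, O9 and C6. Outside the ring, C6 keeps its carbonyl oxygen, C4 keeps the hydrogen and the trifluoromethyl group, and C5 stays doubly bonded to the carbon that bears the methoxy group.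

From the structures alone, the two substituents would be expected to set the pairing of nucleophile and electrophile. The forecaster reasoned, mistakenly, that the methoxy group would push electron density through the cumulated system onto O9 and make that oxygen a good nucleophile; a ketene's π bonds are orthogonal, so the group donates toward C5 and not into the carbonyl π bond. It reasoned that the trifluoromethyl group would make C6 a very electrophilic site and that C4 could become carbanion-like once C6 had been attacked. Attack of O9 on C6 should then be the natural opening event. The forecaster expected C6-O9 to change earlier along the path, and it expected the negative charge gathered at C4 to close onto C5 in a second stage. That would give a path in two stages through a single saddle point, with C4-C5 forming beyond the transition state. The forecaster assumed that a strongly activated electrophile and a supposedly enhanced oxygen nucleophile would hold the barrier down. It reasoned that the loss of cumulene conjugation and the closing of the ring would still cost energy. The forecaster pictured one bond largely formed and the other barely begun at the saddle point. The forecaster judged the transition state central, with a geometry between the separated partners and the ring.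

The calculation can now be followed from the reactant end. For what follows, barriers are counted from the complex of the two partners; unless something else is named they are given in electronic energy, in the gas phase, at B3LYP-D3(BJ)/def2-SVP. In the same spirit, by bond order is meant the Wiberg bond order in the IAO basis, by charge the IAO charge.

Two contacts deserve attention throughout, the one between C4 and C5 and the one between C6 and O9. Both can be read at the start of the stretch in which the bonds change. 1% into the stretch of the path in which the bonds change, the electronic energy at B3LYP-D3(BJ)/def2-SVP in the gas phase stands at 11.3 kcal/mol above the complex of the two partners; C4-C5 is 2.43 Å long (bond order 0.09), C6-O9 is 2.76 Å long (0.02).

Attention now moves to the top of the climb. Where along the stretch does the saddle point lie? The transition state lies at 40% of the stretch of the path in which the bonds change. How high does it stand? The calculation gives a barrier in electronic energy above the complex of the two partners at B3LYP-D3(BJ)/def2-SVP in the gas phase that comes to 24.9 kcal/mol. Alongside it stands a barrier in electronic energy above the complex of the two partners at ωB97M-V/def2-TZVP//B3LYP-D3(BJ)/def2-SVP in the gas phase that comes to 25.7 kcal/mol. For the height of the barrier, the blind forecast of 17.0 kcal/mol for the barrier in electronic energy above the complex of the two partners at B3LYP-D3(BJ)/def2-SVP in the gas phase came out 7.9 kcal/mol too low.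

Next comes the question of how the two bonds share the work. Which of them has moved on by the top of the climb? At the transition state, C4-C5 is further along than C6-O9. And where along the stretch does each pass the midpoint of its own change? C4-C5 reaches half of its change at 34% of the stretch of the path in which the bonds change, and C6-O9 reaches half of its change at 66% of that stretch. The blind forecast that C6-O9 would change before C4-C5 along the path does not hold: along the path C6-O9 lags behind C4-C5. As for the form of the path, the forecast that the path would run in two stages does not hold: along the path the bonds change in one stage. The position of the saddle point is the remaining matter: the forecast that the transition state would be central does not hold: judged by how far the bond changes have come, the transition state is early.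

One further point of the stretch remains to be read, with the same two contacts in view. 99% into the stretch of the path in which the bonds change, the electronic energy at B3LYP-D3(BJ)/def2-SVP in the gas phase stands at 5.8 kcal/mol below the complex of the two partners; C4-C5 is 1.51 Å long (bond order 0.97), C6-O9 is 1.42 Å long (0.94). At 99% of that stretch the path is not yet at its end: the energy there lies 23.0 kcal/mol above the minimum at the product end of the path. The path as a whole carries a reaction energy in electronic energy between the minima at the two ends of the path at B3LYP-D3(BJ)/def2-SVP in the gas phase that comes to -28.8 kcal/mol.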